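`FC(F)(F)[CH:4]1[CH:8]=[CH:7][CH:9]=[CH:3]1>>FC(F)(F)[C:4]1=[CH:8][CH:7]=[CH:9][CH2:3]1`

`F[CH:4]1[CH:8]=[CH:7][CH:9]=[CH:3]1>>F[C:4]1=[CH:8][CH:7]=[CH:9][CH2:3]1`

One class holds both reactions shown: taken from left to right as drawn, either one is a [1,5]-sigmatropic hydrogen shift.

Both reactions keep one ring of five carbons: C4, C8, C7, C9 and C3. On the left-hand side of the trifluoromethyl member and of the fluoro member alike, C4 is the ring carbon that carries H4, and the double bonds lie at C8-C7 and C9-C3. On the right-hand side, C3 carries the former H4 and C4 is a double-bond carbon. H4-C3 forms and H4-C4 breaks. C4-C8 rises to a double bond, and so does C7-C9. C8-C7 drops to a single bond, and so does C9-C3. One group differs between the two members: a trifluoromethyl group in one, a single fluorine in the other. On both sides that group stands directly on C4, an atom whose bonds change, and next to C3, the other carbon that H4 is bonded to in the drawings.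

The level B3LYP-D3(BJ)/def2-SVP and electronic energy are common to the four reaction energies; either member's reaction energy is a difference between the reactant and the product, each at its lowest located minimum: right-hand side less left-hand side; a difference of 1.0 kcal/mol or less is too close to call; above that, the lower reaction energy is the more negative or less positive one; the same structures, those optimised in the gas phase, are used in both media.

In the gas phase the reaction energy of the trifluoromethyl member is -2.3 kcal/mol and that of the fluoro member -7.0 kcal/mol; the difference comes to 4.7 kcal/mol, and the lower value belongs to the fluoro member.

In a conductor-like polarizable continuum model of toluene, -2.3 kcal/mol is computed as the reaction energy of the trifluoromethyl member, -6.6 kcal/mol as that of the fluoro member, so that the fluoro member lies 4.3 kcal/mol lower.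

Subtracting the trifluoromethyl member's reaction energy from the fluoro member's gives the energy of a formal exchange: the fluoro member's reaction forwards, the trifluoromethyl member's backwards.

The step from the gas phase to the conductor-like model of toluene changes the reaction energy of the trifluoromethyl member by 0.0 kcal/mol and that of the fluoro member by +0.4 kcal/mol; that takes the difference from -4.7 kcal/mol to -4.3 kcal/mol: a change of 0.4 kcal/mol.

From 105 reactions of this class 146 pairs were formed and counted: one reaction energy shifts by 0.2 kcal/mol and a pair's difference by 0.2 kcal/mol (median sizes); in eight pairs out of ten the difference changes by 0.4 kcal/mol at most; a lower member can be named in the gas phase in 81 pairs: in the conductor-like model of toluene the same member is lower in 71, the other in none, and the call is too close in 10; this pair is part of that count.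

Looking ahead to the next pair of this class, the difference in the gas phase is kept as the estimate in the conductor-like model of toluene, with 0.4 kcal/mol either way covering eight cases out of ten; in 71 of the 81 ranked pairs the lower member stays the same; here the difference is no steadier than a single reaction energy, whose median shift is 0.2 kcal/mol against 0.2 kcal/mol; the 0.4 kcal/mol reflects how the differences scatter, not how accurate the continuum model is.

Carried over unchanged, this pair's difference would be off by 0.4 kcal/mol, within the 0.4 kcal/mol allowed; and the fluoro member keeps the lower reaction energy from the gas phase to the conductor-like model of toluene.

How often such an estimate holds was counted on some computed cases of the class; for further cases it may hold less often.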